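Notes to self, starting with what hangs on the reacting atoms in `C=C(N)[CH:5]=[CH2:3].C[CH2:7][CH3:8]>>C[CH:7]=[CH2:8].C=C(N)[CH2:5][CH3:3]`. An amino group sits on the carbon next to C5, and that same carbon carries a terminal methylene through a double bond. C5 bears one hydrogen and C3, the methylene end of the other double bond, bears two hydrogens and no substituent. The first molecule, `C=CC(=C)N`, is a diene with the amino group on an inner carbon. The second, `C[CH2:7][CH3:8]`, is propane: C7 is its central carbon, with a methyl group, H7 and one further hydrogen, and C8 is a terminal carbon, with H8 and two further hydrogens. Nothing but carbon and hydrogen sits at C7 and C8. All of this is one step between two neutral molecules. The steps of its class are taken from two public data sets and computed anew: those in which the same pattern of bonds between the same elements forms, breaks and changes in order.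

Propane gives up two hydrogens from neighbouring carbons, and the diene takes them up on C5 and C3. C7-H7 breaks and H7-C5 forms. C8-H8 breaks and H8-C3 forms. Two bonds to hydrogen break and two form, all in the same step. At the saddle point the reacting atoms form a ring of six atoms: C5, C3, H8, C8, C7 and H7. C7-C8 rises to a double bond, which makes `[CH2:8]=[CH:7]C`, propene, with its methyl group on C7. C5-C3 drops to a single bond, which makes `C=C(N)[CH2:5][CH3:3]`: C5 is now a methylene carrying the former H7, C3 is now a methyl group carrying the former H8, and the double bond at the amino-bearing carbon stands as drawn.

Both barriers are electronic energies in the gas phase, counted from the separated molecules, on geometries from B3LYP-D3(BJ)/def2-SVP. Between M06-2X/def2-TZVP and ωB97M-V/def2-TZVP this step's barrier moves by +0.7 kcal/mol: from 51.1 kcal/mol to 51.8 kcal/mol. Over 71 steps of the class, computed alike, that change has a median of +0.4 kcal/mol; its middle eight tenths run from -0.2 kcal/mol to +1.1 kcal/mol: this step lies inside that span. The class's median move, +0.4 kcal/mol, is small: what counts on a next step of this class computed alike is the allowance: the barrier at M06-2X/def2-TZVP with the median added came within 0.7 kcal/mol of the barrier at ωB97M-V/def2-TZVP in eight of ten or more of these steps. This step's own sum, 51.5 kcal/mol, misses its barrier at ωB97M-V/def2-TZVP by 0.3 kcal/mol: within the allowance; without the median added the miss is 0.7 kcal/mol; this step is itself among the 71 steps counted.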